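How high is the barrier for this ring to move? Start with the drawing. `[CH2:5]1[N:4]([C@@H:7]([CH2:1][CH2:3][CH2:6]1)[c:8]1nc(C(=O)NCc2ccc(F)cc2)c(c(n1)O)O)[CH2:2]C(C)C` The moving part is the ring C5-C6-C3-C1-C7-N4, closed by the bond between N4 and C5. N4 carries an isobutyl group through C2, and C7 carries a pyrimidine ring through C8; that aromatic ring bears hydroxyl groups and an amide with a fluorobenzyl group. No bond forms or breaks: this is a piperidine ring moving out of its chair. The chair is the one in which C8 on C7 is axial and C2 on N4 is axial. OrbMol v2 (a neural network potential) provided both geometries and energies.

The forecaster began from the bare ring with its nitrogen, which it judged to need a fair climb to the twist region and to end well above the chair. It then corrected that baseline for this chair, which it read as strained: the pyrimidine on C7 pressed against axial hydrogens across the ring, and C2 on N4 suffered like contacts, each group paying its own penalty though the pair sat anti and did not clash directly. It reasoned that twisting the ring would move both groups toward pseudo-equatorial positions and release much of that strain, bringing the end form much nearer the start. It still placed the end above the start, counting torsional strain and new contact between C2 and C8 as their dihedral narrowed. It judged the transition region lowered too, but by less, since relief arrived only partway along the path. It found no donor near the pyrimidine nitrogens to tie them to N4, and it set the remote amide and hydroxyl groups aside as spectators. It settled on a barrier somewhat under the baseline and a modest positive endpoint.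

The measure is gas-phase electronic energy, from the starting form, if nothing else is said. The ring crosses an 8.4 kcal/mol barrier in electronic energy. The barrier rests on a single initial conformer. The guess for the barrier in electronic energy, 8.5 kcal/mol, came out 0.1 kcal/mol too high. With thermal terms the figure is 9.1 kcal/mol as the free energy of activation at 298 K (low modes after Grimme). The end lies 5.7 kcal/mol above the start in electronic energy. For end minus start in electronic energy the forecast stood at 2.5 kcal/mol, 3.2 kcal/mol too low. In free energy at 298 K, end minus start is 5.3 kcal/mol. The calculation also lists a return barrier of 2.7 kcal/mol in electronic energy. A chair stands at the start and a boat-like form at the end. The total pucker of the ring goes from 0.54 Å in the chair to 0.53 Å at the saddle and to 0.70 Å in the boat-like form. The angle sum at N4 reads 337° in the transition state, against about 340° in the chair and about 345° in the boat-like form. The potential was trained to match ωB97M-V in def2-TZVPD. A chair with an axial group need not be the lower of the ring's two chairs. The step ends before the inverted chair, which was not calculated.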